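Across this step every bond stays where it is, and each half of the molecule keeps its hydroxy, methoxy, methyl and aminophenyl groups. Here is the drawing, which serves for both ends: `COc1c2c(c([cH:5][c:9](-[c:8]3[cH:10]c(-c4cc(ccc4)N)c4cc(cc(OC)c4[c:2]3[OH:7])C)[c:3]2[OH:1])-c2cc(N)ccc2)cc(C)c1`. Each half is a naphthalene ring system, and the halves are joined by the single bond C9-C8, the only link between them. The motion is a turn around the bond linking two aromatic rings, by way of the flat form. The aminophenyl groups sit on the carbons next to C10 and C5, the methoxy groups sit across the ring fusion from the hydroxy groups on C2 and C3, and the methyl groups sit on the outer rings. OrbMol v2 (a neural network potential) provided the geometries and energies. The atoms to watch are the ring carbons flanking the link. Around C9-C8, C5 bears a hydrogen, C3 bears a hydroxy group, C10 bears a hydrogen and C2 bears a hydroxy group.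

The drawing leaves several things open. Which atoms meet as the halves pass? How far does C9-C8 turn between the ends? What contacts form at the top of the barrier? Does the link itself stretch, and does the angle at C9 open? What does the passage cost in energy, and do the ends come out level?

In the flat form C3 lines up with C10, and C5 with C2. Each edge pairs a hydroxy group with a ring hydrogen. At the top of the barrier the twist about C9-C8 comes to 1°; it is about 55° in the starting form and about 55° in the final form. The torsion C3-C9-C8-C2 is 180° at the top of the barrier. O1 is the hydroxy oxygen on C3, and H10 is the hydrogen on C10. Where C3 passes C10, O1···H10 closes to 1.91 Å at the top of the barrier. H5 is the hydrogen on C5, and O7 is the hydroxy oxygen on C2. On the edge where C5 faces C2, the closest contact at the top of the barrier is H5···O7 at 1.92 Å. C9-C8 reads 1.51 Å at the top of the barrier, against 1.49 Å in the starting form and 1.49 Å in the final form. The angle C3-C9-C8 passes from 121° in the starting form to 124° at the top of the barrier and to 121° in the final form. The potential stands in for ωB97M-V/def2-TZVPD. Those are the shapes, and the energies come next.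

Gas-phase electronic energy is meant, counted from the starting minimum. The passage takes a climb of 10.7 kcal/mol to the saddle point. One initial conformer underlies the barrier. End minus start comes to 0.0 kcal/mol, and the two count as level. Only this passage was computed, not the one that brings C3 past C2.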